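Bonds to make and break in `C[S@@:9](=[O:6])[S:3][CH2:7]c1cccc(F)c1>>C[S:9][OH:6].Fc1cccc([CH:7]=[S:3])c1`: H7-O6 has to form, H7-C7 and S3-S9 have to break. The step drawn here, read from left to right, is a syn elimination of a thiosulfinate over five centres, giving a thiocarbonyl compound and a sulfenic acid. The reactant is a thiosulfinate. S9 carries a methyl group, S3 and O6, and it is drawn as a stereocentre. O6 is bonded to S9 alone, by a double bond. S3 is the other sulfur, singly bonded to S9 on one side and to C7 on the other. C7 is a methylene carbon that carries H7, a second hydrogen and a benzene ring, with a fluorine meta to C7 on that ring. S9-O6 drops to a single bond. C7-S3 rises to a double bond. The products are the sulfenic acid `C[S:9][OH:6]`, where S9 is bonded to the methyl group and O6, and O6 carries the former H7, and the thiocarbonyl compound `Fc1cccc([CH:7]=[S:3])c1`, where C7 holds one hydrogen, the fluorinated ring and S3. At the saddle point H7, O6, S9, S3 and C7 form a ring of five atoms. Every barrier here is an electronic energy at B3LYP-D3(BJ)/def2-SVP; every barrier is taken from the reactant at its lowest located minimum; the structures are the gas-phase ones throughout, and a solvent model is laid on them in single-point calculations. From the gas phase to a conductor-like polarizable continuum model of acetonitrile this step's barrier goes from 15.3 kcal/mol to 15.4 kcal/mol: the change of medium shifts the barrier by +0.1 kcal/mol. Taking the 89 counted steps of the class together, the median shift of the barrier is +0.9 kcal/mol; eight of ten lie between +0.1 kcal/mol and +1.5 kcal/mol; this step belongs to those counted and lies at the lower edge of that span. If a further step of this class is in question, the estimate of the barrier in the conductor-like model of acetonitrile is the value in the gas phase plus 0.9 kcal/mol; that estimate has a margin of 0.8 kcal/mol (so far does the span reach from its median); the margin is as wide as the shift scatters in the class and says nothing of a model's accuracy; the margin of this class is larger than half of its median shift (0.8 kcal/mol against 0.9 kcal/mol): in eight of ten counted steps the barrier shifts the same way, by +0.1 kcal/mol at one end and +1.5 kcal/mol at the other. Worked through for this step, 15.3 kcal/mol plus 0.9 kcal/mol equals 16.2 kcal/mol; computed in the conductor-like model of acetonitrile, the barrier is 15.4 kcal/mol; the gap, 0.8 kcal/mol, lies inside the margin; without the 0.9 kcal/mol of the rule the gap is 0.1 kcal/mol, the smaller of the two: here the 0.9 kcal/mol takes the estimate further off. A basis as small as def2-SVP describes oxidised sulfur poorly. With the geometries unchanged, a better level, ωB97M-V/def2-TZVP, gives this step a gas-phase barrier of 25.8 kcal/mol.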